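The bonds to be made and broken are read from the atom labels of this reaction: `Fc1c(F)c(F)c([C:5]([CH:9]=[C:2]=[O:7])=[O:6])c(F)c1F.CO[C:3]#[CH:1]>>CO[c:3]1[o:6][c:5](-c2c(F)c(F)c(F)c(F)c2F)[cH:9][c:2](=[O:7])[cH:1]1`. As drawn, from left to right, this step is a [4+2] cycloaddition of an alpha-oxoketene with an alkyne to a 4H-pyran-4-one.

The partner on the left, `Fc1c(F)c(F)c([C:5]([CH:9]=[C:2]=[O:7])=[O:6])c(F)c1F`, is the alpha-oxoketene, and its reacting atoms run in a chain: O6, C5, C9, C2, O7. O6 is a ketone oxygen, double-bonded to C5. C5 also bears an aromatic ring with five fluorine atoms and is joined to C9. C9 holds one hydrogen and is double-bonded to C2, and C2 is double-bonded to O7. That stretch is the ketene unit. The other partner, `CO[C:3]#[CH:1]`, is the alkyne. C3 bears a methoxy group through its oxygen, C1 bears one hydrogen, and a triple bond joins the two.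

Two bonds have to form, and no atom leaves. O6-C3 is a new bond, from the ketone oxygen to the alkyne carbon with the methoxy group. C2-C1 is the other new bond, from the central ketene carbon to the alkyne carbon with the hydrogen. O6-C5 and C9-C2 each drop to a single bond, and C5-C9 rises to a double bond. C3-C1, a triple bond in the alkyne, is drawn as a double bond in the product. The product, `CO[c:3]1[o:6][c:5](-c2c(F)c(F)c(F)c(F)c2F)[cH:9][c:2](=[O:7])[cH:1]1`, has a new six-membered ring of O6, C5, C9, C2, C1 and C3, with the methoxy group on C3, the fluorinated aromatic ring on C5 and O7 as a carbonyl oxygen on C2.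

The geometries come from B3LYP-D3(BJ)/def2-SVP; the barriers, electronic energies in the gas phase, count from the complex of the two partners. Counted from the separated molecules this step's barrier at B3LYP-D3(BJ)/def2-SVP is 1.2 kcal/mol: the two first bind to a complex 8.8 kcal/mol below them, and it is from that complex that the climb to the saddle point starts; so the barriers here count from it. One caution: in a basis of this size each partner borrows the other's basis functions once the two are close, which lowers the complex and the transition state by a few kcal/mol against the separated molecules (basis-set superposition). From B3LYP-D3(BJ)/def2-SVP to B3LYP-D3(BJ)/def2-TZVP this step's barrier goes from 10.0 kcal/mol to 10.1 kcal/mol: by +0.1 kcal/mol. The class's own record, 140 steps computed alike: a median move of +1.7 kcal/mol, eight of ten from +0.8 kcal/mol to +2.4 kcal/mol: this step lies under the lower end of that span. In eight of ten or more of these steps the class's median, added to the barrier at B3LYP-D3(BJ)/def2-SVP, gave the barrier at B3LYP-D3(BJ)/def2-TZVP to within 0.9 kcal/mol: on a next step of the class computed alike allow for that much. On this step itself 10.0 kcal/mol with the median added gives 11.7 kcal/mol, 1.6 kcal/mol from the 10.1 kcal/mol at B3LYP-D3(BJ)/def2-TZVP: outside that allowance; taken as it is, the barrier at B3LYP-D3(BJ)/def2-SVP misses that at B3LYP-D3(BJ)/def2-TZVP by 0.1 kcal/mol; this step is itself among the 140 steps counted.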